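How far along its path does the saddle point of this step lie, and does that go with the other steps of its class?

Let us begin at the reactant end of the path, before any bond has started to change. The whole step, with its atoms labelled, runs `CO[C:7](/[CH:5]=[CH:3]\[CH:1]=[CH2:6])=[CH2:9]>>CO[C:7]1=[CH:5][CH:3]=[CH:1][CH2:6][CH2:9]1`. The step drawn here, read from left to right, is a 6 pi electrocyclic ring closure.

Take the left side slowly. It is one open chain of six carbons, and walking along it you meet C9, C7, C5, C3, C1 and C6 in that order. Double bonds and single bonds alternate along this chain: C7-C9 is double, C5-C7 single, C3-C5 double, C1-C3 single and C6-C1 double. So this molecule is a triene. Its two ends, C6 and C9, are methylene ends, each with two hydrogens and one neighbour in the chain. C5, C3 and C1 each carry one hydrogen. The only substituent is a methoxy group, and it sits on C7, the chain carbon right next to the end C9.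

Now look across the arrow. C6 and C9 are joined, so a ring closes, and the drawn product has a ring of six carbons. C6-C9 forms, and it is the one new bond of this step. No bond breaks, and no hydrogen moves: the two sides are isomers. The other five bonds of the ring change their order instead. C7-C9 drops to a single bond, C6-C1 drops to a single bond, and C3-C5 drops to a single bond. C1-C3 rises to a double bond, and C5-C7 rises to a double bond. Walk around the product from C7: double to C5, single to C3, double to C1, single to C6, single to C9, and single back to C7. The methoxy group stays on C7, which now stands in a ring double bond, and C6 and C9 are two neighbouring methylene carbons of the ring.

Each end of the new bond is a methylene carbon, and the two differ in their neighbours: C1 holds a hydrogen, whereas C7 holds the methoxy group.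

How far a bond has come means the share that it has made of its change in Wiberg bond order between the path's two ends; energies are electronic, at B3LYP-D3(BJ)/def2-SVP, in the gas phase, counted from the minimum at the reactant end of the path. The barrier comes to 18.5 kcal/mol, the reaction energy to -30.6 kcal/mol. The saddle point has C6-C9 at 2.31 Å (bond order 0.41). At the saddle point the forming bond has come 39% of its way; its class, 174 steps computed alike, has a median of 40%, with eight of ten from 37% to 41%: this step lies inside that span. Halved at the median of their reaction energies, -22.7 kcal/mol, these steps show a median of 41% at the saddle points of the more downhill half and of 39% in the other half: 2 points apart, the more downhill half the further along, but step by step the tie is weak (a correlation of -0.45 between reaction energy and progress; short of -0.50): in this class the two halves do not part clearly; this step is of the more downhill half. Three classes, computed alike and ordered by their median reaction energies, each with that median and, behind it, the median of how far the bonds have come at its saddle points: 222 steps of the kind a diimide reduction of an alkene: -71.4 kcal/mol, 21%; this step's own class, 174 steps: -22.7 kcal/mol, 40%; 34 steps of the kind a [2+2] cycloreversion of a beta-lactam to an alkene and an isocyanate: +13.8 kcal/mol, 66%. A next step of this step's class has 3 points to allow for around the class's median: eight of ten or more of its steps keep within that.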